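`N[O:5][CH3:8].C/[CH:7]=[CH:6]\O`

Notes to self on a pair that differs in one group. Both members use the same first reactant, `N[O:5][CH3:8]`, where O5 carries the methyl carbon C8 on one side and the amino nitrogen on the other. The second reactant is an alkene, C6 and C7 joined by a double bond, with a methyl group on C7 in both members. What varies is the group on C6: a hydroxy group in `C/[CH:7]=[CH:6]\O`, a methyl group in `C/[CH:7]=[CH:6]\C`. The varied group therefore sits directly on a reacting atom, the one that receives O5.

Reading the hydroxy reaction as drawn, `N[O:5][CH3:8].C/[CH:7]=[CH:6]\O>>C[CH:7]([CH:6](O)[O:5]N)[CH3:8]`: C8-O5 breaks, C8-C7 forms, O5-C6 forms, and C6-C7 drops to a single bond. The four reacting atoms C8, O5, C6 and C7 make a ring of four atoms at the transition state. The methyl member has the same list of bonds and the same ring.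

What would one expect from the structures alone? The forecaster reasoned that C7 would push electrons toward the migrating methyl carbon, and that C6 would take on positive character while O5 would take on negative character. The forecaster argued that a lone pair of the hydroxy oxygen on C6 should stabilise that positive character. It reasoned that a methyl group on C6 would give a much weaker stabilisation. The forecaster also thought the hydroxy hydrogen could point toward O5 or the nitrogen and help keep the four-atom arrangement in place. The forecaster judged the products to be alike, so the difference should arise at the transition state. The forecaster expected the hydroxy member to have the clearly lower barrier.

Convention for the energies: what follows is electronic energy at B3LYP-D3/TZVP in the gas phase wherever nothing else is named, with each barrier counted from the separate reactants, each as the data set optimised it on its own. The energies are the RGD1 data set's own, at B3LYP-D3/TZVP; the set assigned each saddle point to its reaction with a trained classifier and reports no path followed from any of them at a DFT level; bond orders and charges are ours, at B3LYP-D3(BJ)/def2-SVP on the data set's geometries. Which member: the blind forecast that the hydroxy member would have the lower barrier holds: the barrier in electronic energy at B3LYP-D3/TZVP in the gas phase (above the separate reactants, each as the data set optimised it on its own) for the methyl member, 65.4 kcal/mol, is higher than that for the hydroxy member, 64.3 kcal/mol. As for the size of the gap, the blind forecast of 5.0 kcal/mol for the gap by which the hydroxy member would lie below the other, both barriers taken in electronic energy at B3LYP-D3/TZVP in the gas phase (above the separate reactants, each as the data set optimised it on its own), came out 3.9 kcal/mol too large. Stated directly, the barrier in electronic energy at B3LYP-D3/TZVP in the gas phase (above the separate reactants, each as the data set optimised it on its own) of the hydroxy member lies 1.1 kcal/mol below that of the methyl member.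

Now the two transition states, bond by bond. The group stands on C6. The bond to ask about next is O5-C6, and here O5-C6 at the transition state of the hydroxy member, 2.01 Å, is longer than that bond at the transition state of the methyl member, 1.95 Å. At the other alkene carbon, C8-C7 at the transition state of the hydroxy member, 2.28 Å, is shorter than that bond at the transition state of the methyl member, 2.34 Å. Within the hydroxy member, O5-C6 at the transition state of the hydroxy member, 2.01 Å, is shorter than C8-O5, 2.09 Å; within the methyl member, O5-C6 at the transition state of the methyl member, 1.95 Å, is shorter than C8-O5, 2.09 Å.

For how far the bonds have changed, the bond orders are of Wiberg's kind, in the IAO basis, at B3LYP-D3(BJ)/def2-SVP on the data set's geometries. For the hydroxy case, at the transition state of the hydroxy member, O5-C6 is less advanced than C8-O5. For the methyl case, at the transition state of the methyl member, O5-C6 and C8-C7 are about equally far along. On position, the transition state is central in both members. Beyond that, the two members are about the same in the C8-O5 distance, the mean share of their change in bond order that the three forming and breaking bonds have made and the synchronicity, all at the transition state.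

Finally the product side: the reaction energy in electronic energy at B3LYP-D3/TZVP in the gas phase (between the molecules of the two sides, each as the data set optimised it on its own) for the hydroxy member, -31.1 kcal/mol, is lower than that for the methyl member, -25.2 kcal/mol. At this level, the two reaction energies lie further apart than the forecaster expected in judging the products alike.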